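Question: for the rearrangement `CC1[C:1](C)=[N:9][C:8](=O)[NH:5]1>>CC1[C:1](C)([N:9]=[C:8]=O)[NH:5]1`, how high is the barrier at the level of the geometries, and what does each of the other two levels do to it?

The ring in which the bonds change at the saddle point has four atoms: C1, N9, C8 and N5. In the reactant `C[C:1]1=[N:9][C:8](=O)[NH:5]C1C` these atoms already sit in the drawn five-membered ring, where N5 carries a hydrogen and is bonded to the carbonyl carbon C8, C8 is bonded to N9, and N9 is doubly bonded to C1. C1 bears a methyl group, and the remaining ring carbon, also with a methyl group, links C1 to N5.

The product `CC1[NH:5][C:1]1(C)[N:9]=[C:8]=O` tells what has to happen. N5-C1 forms, and that closes a three-membered ring out of N5, C1 and the methyl-bearing carbon between them. N5-C8 breaks, so C8 keeps N9 and its oxygen as its only neighbours. C1-N9 drops to a single bond. C8-N9 rises to a double bond, and the isocyanate group now hangs from C1 through N9.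

The saddle point and the minima on both sides of it were optimised at B3LYP-D3(BJ)/def2-SVP; the other two levels are single points on those structures. Which way does the barrier move on going to each of them, and by how much? What are the three barriers themselves? What does the reaction energy come to?

An energy needs its convention: what follows is electronic energy at B3LYP-D3(BJ)/def2-SVP in the gas phase wherever nothing else is named, with each barrier counted from the minimum at the reactant end of the path.

The shifts are told ahead of the barriers. Taking the levels one after another, set against B3LYP-D3(BJ)/def2-SVP, M06-2X/def2-TZVP//B3LYP-D3(BJ)/def2-SVP lowers the barrier, counted from the minimum at the reactant end of the path, by 2.0 kcal/mol, both in electronic energy in the gas phase. For the third level, set against B3LYP-D3(BJ)/def2-SVP, ωB97M-V/def2-TZVP//B3LYP-D3(BJ)/def2-SVP lowers the barrier, counted from the minimum at the reactant end of the path, by 2.0 kcal/mol, both in electronic energy in the gas phase.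

Now the barriers in the same order: keeping the structures of the saddle point and of the minima on both sides as B3LYP-D3(BJ)/def2-SVP gave them, the barrier in electronic energy above the minimum at the reactant end of the path in the gas phase is 68.2 kcal/mol at B3LYP-D3(BJ)/def2-SVP, 66.2 kcal/mol at M06-2X/def2-TZVP and 66.2 kcal/mol at ωB97M-V/def2-TZVP.

The reaction energies are a separate matter. At the level of the geometries the step has a reaction energy of 30.6 kcal/mol in electronic energy between the minima at the two ends of the path at B3LYP-D3(BJ)/def2-SVP in the gas phase. The next level yields a reaction energy of 27.7 kcal/mol in electronic energy between the minima at the two ends of the path at M06-2X/def2-TZVP//B3LYP-D3(BJ)/def2-SVP in the gas phase. The third level comes to a reaction energy of 31.0 kcal/mol in electronic energy between the minima at the two ends of the path at ωB97M-V/def2-TZVP//B3LYP-D3(BJ)/def2-SVP in the gas phase.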